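`C[C:6]1([C:3](=O)C2OCCO2)[CH:8]=[CH:4][CH:1]=[CH:5]1`

Let us begin with what is drawn on the board. The ring as drawn has five carbons. C6 is its saturated carbon and carries two groups: a methyl group and the carbonyl carbon C3, and C3 in turn carries a dioxolane ring. Next to C6 on one side stands C8, with one hydrogen and a double bond to C4. On the other side stands C5, with one hydrogen and a double bond to C1.

We write the reaction as `C[C:6]1([C:3](=O)C2OCCO2)[CH:8]=[CH:4][CH:1]=[CH:5]1>>C[C:6]1=[CH:5][CH:1]=[CH:4][C@@H:8]1[C:3](=O)C1OCCO1`. Across the arrow C3-C6 breaks and a new bond C3-C8 forms. C6-C5 rises to a double bond, C4-C1 rises to a double bond, C8-C4 drops to a single bond and C1-C5 drops to a single bond. In the product C6 carries the methyl group on a double bond, and C8 carries a hydrogen and the acyl group.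

As drawn, from left to right, this step is a [1,5]-sigmatropic shift of an acyl group around a cyclopentadiene ring.

The forecaster reasoned that an acyl carbon should migrate better than a simple alkyl carbon because its carbonyl pi system could interact with the ring diene at the transition state. It reasoned that the dioxolane ring would stay a spectator. The barrier should then resemble those of other acyl migrations on cyclopentadienes. The forecaster reasoned that a methyl group on the double-bond carbon C6 would stabilise the diene of the product. It also expected the ketone to lose nothing significant on its new saturated carbon. The forecaster concluded that the step should be exothermic.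

How high is the climb? What follows is electronic energy at ωB97M-V/def2-TZVP on geometries from B3LYP-D3(BJ)/def2-SVP in the gas phase, with each barrier counted from the reactant at its lowest located minimum, wherever nothing else is named.

The calculation gives a barrier that comes to 21.0 kcal/mol in electronic energy above the reactant at its lowest located minimum at ωB97M-V/def2-TZVP//B3LYP-D3(BJ)/def2-SVP in the gas phase. On that climb, the blind forecast of 23.0 kcal/mol for the barrier in electronic energy above the reactant at its lowest located minimum at ωB97M-V/def2-TZVP//B3LYP-D3(BJ)/def2-SVP in the gas phase proved 2.0 kcal/mol too high, which counts as a hit.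

Let us hold the geometries fixed and change the level.

The barrier in electronic energy above the reactant at its lowest located minimum in the gas phase, always with the saddle point and the minima on both sides as optimised at B3LYP-D3(BJ)/def2-SVP, comes to 18.7 kcal/mol at B3LYP-D3(BJ)/def2-SVP, 18.6 kcal/mol at B3LYP-D3(BJ)/6-31G(d), 20.4 kcal/mol at ωB97X-D/6-311+G(d,p) and 21.0 kcal/mol at ωB97M-V/def2-TZVP.

We read each shift from the geometry's own level. On one side, going from B3LYP-D3(BJ)/def2-SVP to B3LYP-D3(BJ)/6-31G(d)//B3LYP-D3(BJ)/def2-SVP, in electronic energy in the gas phase, moves the barrier, counted from the reactant at its lowest located minimum, by 0.1 kcal/mol: the two values count as about the same. On the other, going from B3LYP-D3(BJ)/def2-SVP to ωB97X-D/6-311+G(d,p)//B3LYP-D3(BJ)/def2-SVP, in electronic energy in the gas phase, raises the barrier, counted from the reactant at its lowest located minimum, by 1.7 kcal/mol.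

Now to where the step leads. The step has a -2.3 kcal/mol reaction energy in electronic energy between the minima at the two ends of the path at ωB97M-V/def2-TZVP//B3LYP-D3(BJ)/def2-SVP in the gas phase. We note a -2.3 kcal/mol reaction energy in electronic energy between the reactant and the product, each at its lowest located minimum at ωB97M-V/def2-TZVP//B3LYP-D3(BJ)/def2-SVP in the gas phase. We also record a -3.4 kcal/mol reaction energy in electronic energy between the minima at the two ends of the path at B3LYP-D3(BJ)/def2-SVP in the gas phase. The blind forecast of -5.0 kcal/mol for the reaction energy in electronic energy between the reactant and the product, each at its lowest located minimum at ωB97M-V/def2-TZVP//B3LYP-D3(BJ)/def2-SVP in the gas phase proved 2.7 kcal/mol too low.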